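In `CC(C)(C)[C@H]1C[C@@H:5]2[CH:3]=[N:9][C@@:7]1(C)[N:2]=[N:1]2>>CC(C)(C)[C@H]1C[CH:5]=[CH:3][N:9]=[C:7]1C.[N:1]#[N:2]`, bridgehead C7 carries a methyl group and bridgehead C5 carries a hydrogen atom. The step drawn here, read from left to right, is a retro-Diels-Alder loss of dinitrogen from the bicyclic adduct of an azine and an alkene. Three two-atom bridges join C5 and C7 in the bicyclic reactant, and any two of them close a six-membered ring. One bridge consists of N1 and N2, joined by a double bond, with N1 on C5 and N2 on C7. Another consists of C3 and N9, also joined by a double bond, with C3 on C5 and N9 on C7. The third is saturated: a methylene group stands on C5, and the neighbouring carbon on C7 bears a hydrogen atom and a tert-butyl group. Two bonds break, C7-N2 and N1-C5, and the nitrogen bridge leaves as dinitrogen, in which N2-N1 is a triple bond. In the remaining six-membered ring, C3-N9 drops to a single bond, while C7-N9 and C5-C3 each rise to a double bond. C5 and C3 are now alkene carbons bearing one hydrogen atom each, and C7 is an imine carbon bearing the methyl group. Gas phase, electronic energies, barriers from the reactant at its lowest located minimum; the geometries come from B3LYP-D3(BJ)/def2-SVP. This step's barrier reads 7.5 kcal/mol at B3LYP/def2-SVP and 7.8 kcal/mol at B3LYP-D3(BJ)/def2-SVP, a move by +0.3 kcal/mol. For that change the class's median is +0.3 kcal/mol over 376 steps computed alike; eight of ten lie between +0.1 kcal/mol and +0.6 kcal/mol; this step lies inside that span. In the median the class hardly moves, by +0.3 kcal/mol: what matters is the allowance; the barrier at B3LYP-D3(BJ)/def2-SVP of a next step computed alike is estimated by its barrier at B3LYP/def2-SVP with the class's median added, give or take 0.3 kcal/mol: in the class itself that held for eight of ten or more of the steps. If nothing is added, this step's barrier at B3LYP/def2-SVP is 0.3 kcal/mol off the one at B3LYP-D3(BJ)/def2-SVP; the class's median added gives a sum of 7.8 kcal/mol, 0.0 kcal/mol away: within the allowance. This step is one of the 376 steps counted.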